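The bonds that have to be made and broken can all be read from the labelled reaction `CO[C:3]1=[C:2](COC(C)=O)[CH2:8][N:1]=[N:6][CH2:9]1>>CO[C:3]([C:2](COC(C)=O)=[CH2:8])=[CH2:9].[N:1]#[N:6]`. Two bonds break, C8-N1 and C9-N6, and no new connection appears between atoms that were apart in the drawing. Everything else is a change of bond order among atoms already joined. C8-C2 rises to a double bond, and so does C3-C9. C2-C3 drops to a single bond. N6-N1, a double bond in the ring, rises to a triple bond.

The starting material `CO[C:3]1=[C:2](COC(C)=O)[CH2:8][N:1]=[N:6][CH2:9]1` is a six-membered ring with two nitrogens side by side, N1 and N6, and a methylene carbon on each of them, C8 on N1 and C9 on N6. The other two ring atoms, C2 and C3, carry the ring's carbon-carbon double bond. C3 bears the methoxy group. C2 bears the acetoxymethyl group, an acetate ester tied on through its own methylene. These two groups take no part in the bond changes: they keep every bond they have and end up on the same carbons in the product.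

Cut the ring at C8-N1 and C9-N6 and it gives two fragments. N1 and N6 leave as `[N:1]#[N:6]`. The carbons C8, C2, C3 and C9 stay joined as an open chain with C2 and C3 in the middle, the diene `[CH2:8]=[C:2](COC(C)=O)[C:3](=[CH2:9])OC`. Each of C8 and C9 keeps its two hydrogens, and no hydrogen moves. Read from right to left, the drawing is a diene adding through its ends, C8 and C9, across the two nitrogens, so this step is the reverse of a ring closure of the Diels-Alder kind. The two bonds that break differ as drawn: C8-N1 lies next to C2 and its acetoxymethyl group, C9-N6 next to C3 and its methoxy group. How high is the pass from the ring to these two fragments?

Energies are electronic, at B3LYP-D3(BJ)/def2-SVP; the barrier is counted from the minimum at the reactant end of the path; each number in a solvent rests on single points at the gas-phase geometries and is set against the gas phase; 0.5 kcal/mol or less counts as about the same. The calculation finds a barrier of 10.2 kcal/mol in the gas phase for this step. Acetonitrile raises the barrier by 2.1 kcal/mol in the conductor-like model and raises it by 2.3 kcal/mol in SMD. Toluene raises the barrier by 1.2 kcal/mol in the conductor-like model and raises it by 1.1 kcal/mol in SMD. Acetonitrile leaves the barrier 0.9 kcal/mol above where toluene leaves it, both in the conductor-like model. Charges are IAO charges. The labelled atoms are, as drawn, the ring atoms C2, C3, C8, C9, N1 and N6, and the bonds that change at them are C8-N1 and C9-N6, which break, C8-C2 and C3-C9, which rise to double bonds, N6-N1, which rises to a triple bond, and C2-C3, which drops to a single bond. The labelled atoms bear about as much charge, whatever its sign, at the transition state as at the reactant end of the path. In every 100 steps computed alike whose labelled atoms bear about as much charge, signs aside, at the transition state, acetonitrile in the conductor-like model lowers the barrier in 51, raises it in 16 and leaves it about the same in 33: this step belongs to the 16 with the higher barrier; in SMD acetonitrile raises this step's barrier.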